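Start with what sits on each reacting atom in the drawing: `CN(C)C(=O)[CH:2]=[N+:9]=[N-:8].C[C:6]#[C:7]c1ccco1>>CN(C)C(=O)[C@@H:2]1[N:9]=[N:8][C:7](c2ccco2)=[C:6]1C`. C2 carries one hydrogen and the dimethylamide group, and it is joined to N9, which in turn is joined to the terminal N8. In the other molecule, C6 carries a methyl group and C7 carries a furan ring. Partner A is `CN(C)C(=O)[CH:2]=[N+:9]=[N-:8]`, which bears C2, N8 and N9, and partner B is `C[C:6]#[C:7]c1ccco1`, which bears C6 and C7.

The step drawn here, read from left to right, is a 1,3-dipolar cycloaddition of a diazo compound to an alkyne.

Which bonds have to form? C2-C6 and N8-C7, two new bonds, and they close a five-membered ring of C2, N9, N8, C7 and C6. C2-N9 drops to a single bond, and the triple bond C6-C7 is double in the product. Do these changes run in a single stretch, or does something lie between the two ends? And which partner gives electrons?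

Now go to the transition state. How long are the new bonds there? The optimised structure has lengths of 2.19 Å for C2-C6 and 2.37 Å for N8-C7 at the transition state. The bond orders are of Wiberg's kind, in the IAO basis and the charges are IAO charges, at B3LYP-D3(BJ)/def2-SVP. How far has each new bond come? C2-C6 has made 32% of its change in bond order at the transition state, and N8-C7 has made 22% of its change in bond order. Among the bonds already drawn in the partners, the calculation has a bond order of 1.26 for C2-N9, a bond order of 2.37 for C6-C7 and a bond order of 2.31 for N9-N8. What about the course of the path? Along the path the bonds change in one stage. Where between the two ends does this point lie? The saddle point is early.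

Who gives electrons, then? Partner A has given up 0.09 e of charge at the transition state, and partner B has taken up 0.09 e of charge at the transition state. And the frontier orbitals? The gap from the HOMO of partner A to the LUMO of partner B at B3LYP-D3(BJ)/def2-SVP, 5.9 eV, is larger than the gap from the HOMO of partner B to the LUMO of partner A at B3LYP-D3(BJ)/def2-SVP, 3.9 eV.

How high is the climb? The setting, unless another is named: electronic energy, ωB97M-V/def2-TZVP//B3LYP-D3(BJ)/def2-SVP, the gas phase, with a barrier measured from the complex of the two partners. For this step you get a barrier of 25.8 kcal/mol above the complex of the two partners, in electronic energy at ωB97M-V/def2-TZVP//B3LYP-D3(BJ)/def2-SVP in the gas phase. What does it cost to bend each partner into shape? The electronic distortion energy of partner A at B3LYP-D3(BJ)/def2-SVP in the gas phase, 21.2 kcal/mol, is larger than that of partner B, 12.5 kcal/mol. Where does the step end? In the calculation it ends with a reaction energy of -44.3 kcal/mol between the minima at the two ends of the path, in electronic energy at ωB97M-V/def2-TZVP//B3LYP-D3(BJ)/def2-SVP in the gas phase.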